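Student: Which bonds change in `C[N-:2][N+:4]#[C:9]C(F)(F)F.CS[C:7]#[C:5]C>>CS[c:7]1[c:9](C(F)(F)F)[n:4][n:2](C)[c:5]1C`, and what barrier does this step have?

Tutor: Two bonds have to be made, C9-C7 and N2-C5, and the drawing has none to break outright. As drawn, from left to right, this step is a 1,3-dipolar cycloaddition of a nitrile imine to an alkyne. One molecule is the nitrile imine `C[N-:2][N+:4]#[C:9]C(F)(F)F`. Its N2 carries a methyl group and a formal negative charge, its N4 carries a formal positive charge and a triple bond to C9, and C9 carries a trifluoromethyl group. The other molecule is the alkyne `CS[C:7]#[C:5]C`, whose triple bond C7-C5 has a methylthio group on C7 and a methyl group on C5. The new bonds pair the trifluoromethyl-bearing C9 with the sulfur-bearing C7, and the methyl-bearing N2 with the methyl-bearing C5. The product `CS[c:7]1[c:9](C(F)(F)F)[n:4][n:2](C)[c:5]1C` holds a new five-membered ring of C9, N4, N2, C5 and C7, in which N2 and N4 bear no formal charge and C9-N4 and C7-C5 are ring bonds. Barriers from the separated molecules, in electronic energy, in the gas phase, on geometries optimised at B3LYP-D3(BJ)/def2-SVP. The barrier of this step: 12.3 kcal/mol at B3LYP/def2-SVP; 4.6 kcal/mol at B3LYP-D3(BJ)/def2-SVP; the move, -7.7 kcal/mol. The 112 steps of its class computed alike show -6.0 kcal/mol in the median for that change, eight of ten between -7.6 kcal/mol and -4.8 kcal/mol: this step lies under the lower end of that span. For a next step of this class computed alike, add the class's median to its barrier at B3LYP/def2-SVP and allow 1.6 kcal/mol either way for the barrier at B3LYP-D3(BJ)/def2-SVP: it held in eight of ten or more of these steps. If nothing is added, this step's barrier at B3LYP/def2-SVP is 7.7 kcal/mol off the one at B3LYP-D3(BJ)/def2-SVP; the class's median added gives a sum of 6.3 kcal/mol, 1.7 kcal/mol away: outside the allowance. This step belongs to the 112 steps counted.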